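The bonds that have to break and change order stand in the labelled reaction: `C[C:8]1=[C:3](Oc2ccccc2)[CH2:6][S:1](=O)(=O)[CH2:2]1>>C[C:8]([C:3](Oc1ccccc1)=[CH2:6])=[CH2:2].O=[S:1]=O`. The step drawn here, read from left to right, is a cheletropic loss of sulfur dioxide from a 3-sulfolene to a diene. The reactant holds a five-membered ring in which S1 is joined to the two methylene carbons C2 and C6, and these are joined in turn to C8 and C3, the two carbons of the ring's double bond. S1 carries two oxygen atoms, each doubly bonded to it and neither of them in the ring. C8 bears a methyl group. C3 bears a phenoxy group, whose oxygen links it to an unsubstituted benzene ring. C2 and C6 each carry two hydrogens. The two ends of the ring double bond carry different groups, so the two methylene carbons differ: C2 stands next to the carbon with the methyl group, C6 next to the carbon with the phenoxy group.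

Two bonds break, C6-S1 and C2-S1, and both of them are bonds to the same sulfur atom. S1 ends as sulfur dioxide, with its two oxygen atoms and bonded to no carbon. C6-C3 rises to a double bond and C8-C2 rises to a double bond, each with a new terminal methylene group at its end. C3-C8 drops to a single bond, which now links the two new double bonds. The four carbons C2, C8, C3 and C6 stay linked in the same sequence, and the five-membered ring is gone. No hydrogen changes its place, and the phenoxy and methyl groups stay on the carbons that bear them in the reactant. The drawing fixes the end points of these changes and gives no sequence among them.

B3LYP-D3(BJ)/def2-SVP for energies, geometries and harmonic frequencies alike, an ideal gas at 298.15 K and 1 atm; in this class one molecule passes through the saddle point, and barriers count from the reactant at its lowest located minimum. A Gibbs free energy of activation adds to the electronic barrier the changes in zero-point energy, thermal enthalpy and, times minus the temperature, entropy. This reaction's barrier: 19.5 kcal/mol in electronic energy, 17.2 kcal/mol in free energy; the correction is -2.3 kcal/mol. By itself the entropy term is -0.7 kcal/mol: on one molecule's way to the saddle point, translation and nearly all rotation stay as they were. In the 488 reactions counted for this class the median correction is -2.6 kcal/mol, four in five from -3.3 kcal/mol to -1.8 kcal/mol; here it lies inside that range. What to try on a further reaction of the class: take off 2.6 kcal/mol, allow a margin of 0.8 kcal/mol; at least four cases in five stayed inside that. Here: 19.5 kcal/mol less 2.6 kcal/mol leaves 16.9 kcal/mol, against 17.2 kcal/mol computed: 0.3 kcal/mol apart, inside the margin.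

How often such an estimate holds was counted on some computed cases of the class; for further cases it may hold less often.

On the same geometries the more reliable ωB97M-V/def2-TZVP gives this step an electronic barrier of 33.9 kcal/mol.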